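`NC(=O)/[CH:8]=[CH:7]\[NH:4]N`

One bond has to be made: N4-C8 forms. As drawn, no bond breaks. C7-C8 drops to a single bond. The step is `NC(=O)/[CH:8]=[CH:7]\[NH:4]N>>NC(=O)[C@@H:8]1[CH-:7][N@@H+:4]1N`.

What do the drawn structures say about the two ends of the path? The reactant `N[NH:4]/[CH:7]=[CH:8]\C(N)=O` is an open chain in which N4 carries an amino group and a hydrogen, C7 stands between N4 and C8, and C8 carries the amide group. In the product `NC(=O)[C@@H:8]1[CH-:7][N@@H+:4]1N` these atoms are joined in a ring, N4 has a formal positive charge and C7 a formal negative charge.

What shape does the saddle point take? The reacting atoms N4, C7 and C8 form a ring of three atoms there. The saddle point and the minima on both sides were optimised at B3LYP-D3(BJ)/def2-SVP in the gas phase, and every other level is a single point on those structures.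

How high is the climb, and how does the number move when the level changes? A convention is needed before any energy: energies are given in electronic energy at B3LYP-D3(BJ)/def2-SVP in the gas phase, unless something else is named, and a barrier is counted from the minimum at the reactant end of the path.

What does each level give for the barrier? In the calculation, with the saddle point and the minima on both sides kept as optimised at B3LYP-D3(BJ)/def2-SVP, the barrier in electronic energy above the minimum at the reactant end of the path in the gas phase comes to 84.7 kcal/mol at B3LYP-D3(BJ)/def2-SVP, 85.7 kcal/mol at B3LYP/def2-SVP, 84.5 kcal/mol at M06-2X/def2-TZVP and 85.0 kcal/mol at ωB97M-V/def2-TZVP.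

Where does the path end in energy? At the geometry's own level the calculation finds a reaction energy of 77.2 kcal/mol in electronic energy between the minima at the two ends of the path at B3LYP-D3(BJ)/def2-SVP in the gas phase. With the dispersion term left out there is a reaction energy of 78.4 kcal/mol in electronic energy between the minima at the two ends of the path at B3LYP/def2-SVP//B3LYP-D3(BJ)/def2-SVP in the gas phase. The next level yields a reaction energy of 71.4 kcal/mol in electronic energy between the minima at the two ends of the path at M06-2X/def2-TZVP//B3LYP-D3(BJ)/def2-SVP in the gas phase. The remaining level has a reaction energy of 72.8 kcal/mol in electronic energy between the minima at the two ends of the path at ωB97M-V/def2-TZVP//B3LYP-D3(BJ)/def2-SVP in the gas phase.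

What does the dispersion term do to the barrier? Here, at B3LYP-D3(BJ)/def2-SVP, in electronic energy, the D3(BJ) dispersion term moves the barrier, counted from the minimum at the reactant end of the path, by 1.0 kcal/mol, which counts as about the same.

How does the barrier shift against the geometry's own level? For one of the two remaining levels, going from B3LYP-D3(BJ)/def2-SVP to M06-2X/def2-TZVP//B3LYP-D3(BJ)/def2-SVP, in electronic energy in the gas phase, moves the barrier, counted from the minimum at the reactant end of the path, by 0.2 kcal/mol, which counts as about the same. For the other, going from B3LYP-D3(BJ)/def2-SVP to ωB97M-V/def2-TZVP//B3LYP-D3(BJ)/def2-SVP, in electronic energy in the gas phase, moves the barrier, counted from the minimum at the reactant end of the path, by 0.3 kcal/mol, which counts as about the same.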